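`C/[N:9]=[C:6](\C)[O:8][C:1](=O)c1cccc(C#N)c1`

The question is which bonds change between the labelled atoms of this step and what barrier the step carries in the calculation. On C1 sit a carbonyl oxygen and a benzene ring, and that ring bears a cyano group meta to C1. On C6 sits a methyl group, and on N9 sits a second methyl group. The reaction as drawn is `C/[N:9]=[C:6](\C)[O:8][C:1](=O)c1cccc(C#N)c1>>C[N:9]([C:6](C)=[O:8])[C:1](=O)c1cccc(C#N)c1`. As drawn, from left to right, this step is a Mumm rearrangement.

The reactant is a neutral open-chain molecule, and its reacting atoms run in the order C1, O8, C6, N9. C1 is the carbonyl carbon of the cyanobenzoyl unit, and this unit is bonded through C1 to O8. O8 is the bridging oxygen, with one single bond to C1 and one to C6. C6 bears three neighbours: its methyl group, O8 and N9, the last through a double bond. N9 bears its methyl group and this double bond, and the reactant has no bond between N9 and C1.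

Four bonds are on the list of changes. N9-C1 forms, and O8-C1 breaks. C6-O8 rises to a double bond, and C6-N9 drops to a single bond. The benzene ring, the cyano group and the carbonyl group on C1 stand outside these changes. The product is neutral too, and what is new in it is the N9-C1 bond and the carbonyl group at C6, with O8 as its oxygen. N9 now bears three single bonds, to its methyl group, to the acetyl carbon C6 and to the cyanobenzoyl carbon C1.

Electronic energies in the gas phase, barriers from the reactant at its lowest located minimum; both levels on geometries from B3LYP-D3(BJ)/def2-SVP. At B3LYP-D3(BJ)/def2-SVP this step's barrier is 20.3 kcal/mol, at ωB97M-V/def2-TZVP 21.0 kcal/mol: a move by +0.7 kcal/mol. The class's own record, 96 steps computed alike: a median move of +1.9 kcal/mol, eight of ten from +0.8 kcal/mol to +2.7 kcal/mol: this step lies under the lower end of that span. The barrier at B3LYP-D3(BJ)/def2-SVP with the class's median added came within 1.1 kcal/mol of the barrier at ωB97M-V/def2-TZVP in eight of ten or more of these steps: allow for as much on a next step of the class. On this step itself 20.3 kcal/mol with the median added gives 22.2 kcal/mol, 1.2 kcal/mol from the 21.0 kcal/mol at ωB97M-V/def2-TZVP: outside that allowance; taken as it is, the barrier at B3LYP-D3(BJ)/def2-SVP misses that at ωB97M-V/def2-TZVP by 0.7 kcal/mol; this step is itself among the 96 steps counted.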